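In `[H]/[N:2]=[C:4](\C)[O:9][CH2:1][CH3:6]` the carbon C4 carries three groups: a methyl group, the nitrogen N2 through a double bond, and the oxygen O9 through a single bond. N2 bears one hydrogen of its own. O9 bears an ethyl group, with the methylene carbon C1 on O9 and the methyl carbon C6 attached to C1; H6 is one of the three hydrogens on C6. The step as drawn is `[H]/[N:2]=[C:4](\C)[O:9][CH2:1][CH3:6]>>[CH2:6]=[CH2:1].C[C:4]([NH2:2])=[O:9]`. One molecule gives two, `[CH2:6]=[CH2:1]` and `C[C:4]([NH2:2])=[O:9]`. The methyl group stays on C4, N2 ends up with two hydrogens, its own and the former H6, and O9 keeps C4 as its only neighbour. One bond forms, N2-H6, and two break, H6-C6 and O9-C1. C1-C6 rises to a double bond, C4-O9 rises to a double bond, and C4-N2 drops to a single bond. The reacting atoms N2, C4, O9, C1, C6 and H6 form a ring of six atoms in the transition state.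

The forecaster reasoned that N2 should be the basic end of this ring and should pick up H6 from C6 as O9-C1 breaks. It judged the step to be a close analogue of ester pyrolysis, with an imine nitrogen as the acceptor in place of a carbonyl oxygen. Nitrogen should accept the hydrogen better than oxygen, and the emerging amide should be strongly stabilised by delocalisation, so the barrier was expected to sit somewhat below that of a comparable ester. The forecaster reasoned that the step should still have to pay for stretching a strong carbon-oxygen bond and a carbon-hydrogen bond at once. The forecaster expected H6 to leave C6 as it attaches to N2, and it concluded that these two bonds would change together. The transition state should lie roughly midway between the reactant and product geometries. A single saddle with no intermediate and no hidden shoulder was expected, so the path should run in one stage.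

The level is B3LYP-D3(BJ)/def2-SVP in the gas phase and the energies are given in electronic energy, unless something else is named; a barrier is counted from the minimum at the reactant end of the path. In the same way, by bond order is meant the Wiberg bond order in the IAO basis, by charge the IAO charge. Near the top of the climb the things to watch are the hydrogen H6, with its bonds to N2 and C6, and the bond O9-C1. At 51% of the stretch of the path in which the bonds change the electronic energy at B3LYP-D3(BJ)/def2-SVP in the gas phase is 43.6 kcal/mol above the minimum at the reactant end of the path, with N2-H6 at 1.37 Å (bond order 0.38), H6-C6 at 1.32 Å (0.50), O9-C1 at 1.87 Å (0.51). Where does the transition state lie? The transition state comes at 53% of the stretch of the path in which the bonds change. How high is it? The climb comes out as a 43.9 kcal/mol barrier in electronic energy above the minimum at the reactant end of the path at B3LYP-D3(BJ)/def2-SVP in the gas phase. Beside it stands a 48.5 kcal/mol barrier in electronic energy above the minimum at the reactant end of the path at ωB97M-V/def2-TZVP//B3LYP-D3(BJ)/def2-SVP in the gas phase. On the height of the climb, the blind forecast of 43.0 kcal/mol for the barrier in electronic energy above the minimum at the reactant end of the path at B3LYP-D3(BJ)/def2-SVP in the gas phase came out 0.9 kcal/mol too low, which counts as a hit. The blind forecast that the transition state would be central holds: judged by how far the bond changes have come, the transition state is central.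

The next question is how the three bonds that form or break are timed against one another. N2-H6 reaches half of its change at 53% of the stretch of the path in which the bonds change, and H6-C6 reaches half of its change at 52% of that stretch. O9-C1 reaches half of its change at 53% of that stretch. The blind forecast that the two bonds would change together along the path is left without a verdict here. The forecast that the path would run in one stage holds: along the path the bonds change in one stage.

The next place to look at lies at the close of the stretch, and the bonds to watch there are again N2-H6, H6-C6 and O9-C1. At 99% of the stretch of the path in which the bonds change the electronic energy at B3LYP-D3(BJ)/def2-SVP in the gas phase is 20.2 kcal/mol above the minimum at the reactant end of the path, with N2-H6 at 1.02 Å (bond order 0.85), H6-C6 at 1.98 Å (0.04), O9-C1 at 2.18 Å (0.09). At 99% of that stretch the path is not yet at its end: the energy there lies 16.6 kcal/mol above the minimum at the product end of the path. The step has a reaction energy of 3.6 kcal/mol in electronic energy between the minima at the two ends of the path at B3LYP-D3(BJ)/def2-SVP in the gas phase.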